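In the reactant `C[O:1][C:3](C)(O)[CH:5](C)[C:2]#N` the two carbons that matter are neighbours. C3 carries the methoxy oxygen O1, a hydroxyl group and a methyl group. C5 carries a hydrogen, a methyl group and the cyano carbon C2. In the product `C[O:1][CH:5](C)[C:3](C)(O)[C:2]#N` the methoxy and cyano groups have traded places across the link between C3 and C5. Four bonds are involved: C3-O1 breaks, C5-C2 breaks, C5-O1 forms, and C3-C2 forms. The reacting atoms C3, C5, O1 and C2 make up a ring of four atoms at the transition state.

From the structures alone, the forecaster reasoned that an exchange of two groups across a saturated bond should be costly, since both carbons would have to pass through bridged arrangements with both migrating bonds stretched at once. The forecaster argued that the hydroxyl oxygen on C3 would support positive character there as the methoxy group departs, so C3-O1 should loosen at the outset. It reasoned that C5 offers no such help, so that closure of C5-O1 would have to wait until the cyano group had begun to leave. The forecaster pictured a path through one saddle that would run in two stages. Reactant and product were thought to be of like stability, so the saddle should sit near the middle of the path. For the barrier, the forecaster weighed the cost of the doubly bridged arrangement against the help expected from the hydroxyl group.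

Two conventions are needed for what follows. On energies, barriers are counted from the minimum at the reactant end of the path; unless something else is named they are given in electronic energy, in the gas phase, at B3LYP-D3(BJ)/def2-SVP. On bonding, the bond orders are of Wiberg's kind, in the IAO basis.

The place to look on the way up is the pair of bonds that must open, C5-C2 and C3-O1, beside the two contacts that are to replace them. In the calculation, 26% into the stretch of the path in which the bonds change, the electronic energy at B3LYP-D3(BJ)/def2-SVP in the gas phase stands at 68.9 kcal/mol above the minimum at the reactant end of the path; C3-C2 is 2.58 Å long (bond order 0.02), C5-O1 is 2.02 Å long (0.17), C5-C2 is 2.10 Å long (0.61), C3-O1 is 1.73 Å long (0.64). The next question is where the top of the profile stands within this stretch. On that matter, the transition state lies at 46% of the stretch of the path in which the bonds change. The blind forecast that the transition state would be central holds: judged by how far the bond changes have come, the transition state is central.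

How high is the top? The path itself has an 86.1 kcal/mol barrier in electronic energy above the minimum at the reactant end of the path at B3LYP-D3(BJ)/def2-SVP in the gas phase. A single-point refinement on the same geometries yields an 86.4 kcal/mol barrier in electronic energy above the minimum at the reactant end of the path at ωB97M-V/def2-TZVP//B3LYP-D3(BJ)/def2-SVP in the gas phase. As to the height, the blind forecast of 47.0 kcal/mol for the barrier in electronic energy above the minimum at the reactant end of the path at B3LYP-D3(BJ)/def2-SVP in the gas phase lies 39.1 kcal/mol under the calculated value.

Beyond the saddle, attention turns to the cyano carbon and its new partner C3, and to how the methoxy oxygen sits on C5. Close to the product end, 98% into the stretch of the path in which the bonds change, the electronic energy at B3LYP-D3(BJ)/def2-SVP in the gas phase stands at 32.2 kcal/mol above the minimum at the reactant end of the path; C3-C2 is 1.82 Å long (bond order 0.80), C5-O1 is 1.42 Å long (0.95), C5-C2 is 2.61 Å long (0.01), C3-O1 is 2.33 Å long (0.04).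

What remains is the sequence of the four bond changes. Among the pairs that the calculation does separate, along the path C3-C2 lags behind C5-C2. The same is found for the oxygen side of the ring: along the path C3-O1 changes before C3-C2, and along the path C5-O1 changes before C3-C2. For the two bonds to oxygen, the blind forecast that C3-O1 would change before C5-O1 along the path has the numbers leaning in its favour: the bond orders on the way up put C3-O1 ahead, though the lead is not wide enough on every measure for a firm call. Regarding the overall form of the profile, the forecast that the path would run in two stages does not hold: the path has a single stage.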